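Look at the two molecules as drawn: `CC(=O)/[CH:1]=[N+:6](/C)[O-:3].c1ccc([C:5]#[CH:2])nc1>>CC(=O)[C@@H:1]1[N:6](C)[O:3][C:5](c2ccccn2)=[CH:2]1`. What sits on the reacting atoms? On the left, C1 carries one hydrogen and an acetyl group, and it is double-bonded to N6. N6 bears a methyl group and the oxygen O3, with a formal positive charge on N6 and a formal negative charge on O3. On the right, C2 is the terminal carbon of the triple bond C2-C5 and carries a hydrogen, while C5 carries a pyridine ring, attached through the ring carbon next to the ring nitrogen.

And what must change? Two bonds form, C1-C2 and O3-C5. C1-N6 drops to a single bond, and C2-C5 is a double bond in the product, which has C1, C2, C5, O3 and N6 in a ring of five atoms. As drawn, from left to right, this step is a 1,3-dipolar cycloaddition of a nitrone to an alkyne.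

The saddle point and the minima on both sides were optimised at B3LYP-D3(BJ)/def2-SVP, and the other two levels are single points on those geometries. At the saddle point the reacting atoms form a ring of five atoms, with the carbonyl group on C1 s-trans. How high is the barrier, and what does a change of level do to that number?

You need one convention to begin with: unless something else is named, barriers are counted from the separated molecules and given in electronic energy, in the gas phase, at B3LYP-D3(BJ)/def2-SVP.

Take the shifts now, starting with PBE0-D3(BJ)/def2-SVP, which has the same basis set: with B3LYP-D3(BJ)/def2-SVP as the reference, PBE0-D3(BJ)/def2-SVP//B3LYP-D3(BJ)/def2-SVP gives a barrier, counted from the separated molecules, that is 1.7 kcal/mol lower, in electronic energy in the gas phase. Then change the basis set as well: with B3LYP-D3(BJ)/def2-SVP as the reference, ωB97X-D/6-311+G(d,p)//B3LYP-D3(BJ)/def2-SVP gives a barrier, counted from the separated molecules, that is 4.8 kcal/mol higher, in electronic energy in the gas phase.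

And the barriers themselves? Level after level on the same structures (the saddle point and the minima on both sides, from B3LYP-D3(BJ)/def2-SVP), the barrier in electronic energy above the separated molecules in the gas phase reads 6.7 kcal/mol at B3LYP-D3(BJ)/def2-SVP, 5.0 kcal/mol at PBE0-D3(BJ)/def2-SVP and 11.5 kcal/mol at ωB97X-D/6-311+G(d,p).

Now, where does the step end? The calculation gives a reaction energy of -51.1 kcal/mol at B3LYP-D3(BJ)/def2-SVP in the gas phase, in electronic energy, between the separate, relaxed molecules of the two sides. Next in line comes a reaction energy of -58.8 kcal/mol at PBE0-D3(BJ)/def2-SVP//B3LYP-D3(BJ)/def2-SVP in the gas phase, in electronic energy, between the separate, relaxed molecules of the two sides. And then you have a reaction energy of -51.5 kcal/mol at ωB97X-D/6-311+G(d,p)//B3LYP-D3(BJ)/def2-SVP in the gas phase, in electronic energy, between the separate, relaxed molecules of the two sides.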